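Which bonds have to be made and broken here, by their atom labels? You read them off the reaction as drawn: `C[CH:7]=[CH2:3].[H]/N=C\[CH:2](N)[CH:9]=[CH2:8]>>[H]/N=C\[C:2](N)=[CH:9]\[CH2:8][CH:7](C)[CH3:3]`. The steps of one class all share one pattern of changing bonds between the same elements; in this step a carbon-carbon bond forms, a carbon-hydrogen bond forms, a carbon-hydrogen bond breaks, a carbon-carbon single bond becomes a double bond and two carbon-carbon double bonds become single bonds; the members are steps that start from two molecules, taken from a public data set and computed anew. For the class it counts which bonds change and which of them share an atom, nothing else in the molecules; no member has more than 10 non-hydrogen atoms.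

You have two molecules to start from. One is propene: C7 carries the methyl group and one hydrogen, C3 is the methylene end, and C7-C3 is the double bond. The other has C2 at its centre, and C2 carries four things: an amino group, the hydrogen H2, an imine carbon whose nitrogen bears a hydrogen, and a vinyl group made up of C9 and C8. C8 is the methylene end of that vinyl group, and C8-C9 is its double bond.

What has to change? C2-H2 breaks and C3-H2 forms, which hands H2 from one molecule to the other. C7-C8 forms, and that new bond joins the two carbon frames. C7-C3 drops to a single bond, C8-C9 drops to a single bond, and C2-C9 rises to a double bond. And the reacting atoms at the saddle point? They form a ring of six atoms. What is new in the product? C3 is now a methyl group, C7 bears two methyl groups, and C2 bears no hydrogen.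

Counted from the separated molecules: electronic energies, gas phase, geometries from B3LYP-D3(BJ)/def2-SVP throughout. +2.0 kcal/mol: by so much this step's barrier moves from M06-2X/def2-TZVP, 34.0 kcal/mol, to ωB97M-V/def2-TZVP, 36.0 kcal/mol. Of its class 41 steps are computed alike: for them that move has a median of +1.1 kcal/mol, and eight of ten lie between +0.5 kcal/mol and +1.5 kcal/mol: this step lies over the upper end of that span. What carries over to a next step computed alike is the barrier at M06-2X/def2-TZVP plus the class's median, with an allowance of 0.6 kcal/mol, as an estimate of the barrier at ωB97M-V/def2-TZVP: of the steps counted, eight of ten or more bear that out. Taken as it is, this step's barrier at M06-2X/def2-TZVP misses the one at ωB97M-V/def2-TZVP by 2.0 kcal/mol; adding the median gives 35.1 kcal/mol and leaves 0.9 kcal/mol: outside the allowance. This step belongs to the 41 steps counted.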